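The forecaster's first thought on seeing `COC(=O)[c:7]1c(=O)o[cH:5][cH:3][cH:2]1.O=[N+]([O-])[CH:1]=[CH2:8]>>COC(=O)[C@:7]12C(=O)O[C@H:5]([CH:3]=[CH:2]1)[CH2:8][C@@H:1]2[N+](=O)[O-]` was that the pyrone ring would act as a four-carbon diene and the alkene bearing the nitro group as its two-carbon partner. As drawn, from left to right, this step is a Diels-Alder reaction of a 2-pyrone with an alkene. Partner A is `COC(=O)[c:7]1[cH:2][cH:3][cH:5]oc1=O`, which bears C2, C3, C5 and C7, and partner B is `[CH2:8]=[CH:1][N+](=O)[O-]`, which bears C1 and C8.

The ring of partner A has six members, one of them oxygen. C7 carries the ester group and is bonded to the lactone carbonyl carbon, and C5 is bonded to the ring oxygen. In partner B, C1 carries the nitro group and C8 is the methylene end. C7-C1 and C5-C8 are the new bonds, and they close a bicyclic skeleton with a lactone bridge. In the product, C2-C3 is a double bond, and C7-C2, C3-C5 and C1-C8 are single bonds.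

The forecaster mistakenly reasoned that the ring oxygen would make C5 the nucleophilic end of the diene, whereas a donor on C5 gives that role to the far end, C7. With the ester group and the lactone carbonyl on it, C7 was taken to be electron-poor, probably wrongly, as those groups draw π density mainly from C2 and C5. The nitro group was thought to make C8 the electrophilic site. The forecaster concluded that C5 should reach toward C8 and that this contact would be the shorter of the two at the transition state. C7-C1 would stay considerably longer, joining two substituted carbons. The pyrone was expected to surrender part of its delocalised stabilisation, and the forecaster thought that orbital matching would suffer with both partners electron-poor. The nitro group should still activate the alkene, and the forecaster reasoned that the uneven path would limit the cost. The forecaster concluded that one bond well advanced and the other far from formed would make the transition state central.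

The calculation starts from the orbitals of the separate molecules. Partner A has the HOMO of partner A at -6.9 eV at B3LYP-D3(BJ)/def2-SVP and the LUMO of partner A at -2.5 eV at B3LYP-D3(BJ)/def2-SVP. Partner B has the HOMO of partner B at -8.2 eV at B3LYP-D3(BJ)/def2-SVP and the LUMO of partner B at -2.7 eV at B3LYP-D3(BJ)/def2-SVP. Pairing the two molecules in both directions, the gap from the HOMO of partner B to the LUMO of partner A at B3LYP-D3(BJ)/def2-SVP, 5.7 eV, is larger than the gap from the HOMO of partner A to the LUMO of partner B at B3LYP-D3(BJ)/def2-SVP, 4.2 eV.

The next question is the geometry of the saddle point, taken one contact at a time. The optimised structure has a C5-C8 distance of 2.02 Å at the transition state. The forecast of 2.05 Å for C5-C8 was 0.03 Å too long, which counts as a hit. Across the other pair of atoms, the computed structure has a C7-C1 distance of 2.38 Å. The forecast of 2.75 Å for C7-C1 was 0.37 Å too long. In the finished bicycle the two new bonds stand at a C5-C8 distance of 1.54 Å at the product end of the path and a C7-C1 distance of 1.55 Å.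

Distances alone leave open how far the bonding has come. Charges are IAO charges and bond orders are Wiberg bond orders in the IAO basis, at B3LYP-D3(BJ)/def2-SVP. The two new bonds show a C5-C8 bond order of 0.48 at the transition state and a C7-C1 bond order of 0.28. Measured against the whole path, C5-C8 has made 48% of its change in bond order, and C7-C1 has made 29% of its change in bond order. At the transition state, C5-C8 is further along than C7-C1. Inside the ring of partner A the saddle point has a C2-C3 bond order of 1.49 at the transition state, a C7-C2 bond order of 1.35 and a C3-C5 bond order of 1.29. The alkene of partner B shows a C1-C8 bond order of 1.42. Charge crosses between the molecules as well: partner A has given up 0.08 e of charge at the transition state, and partner B has taken up 0.08 e of charge at the transition state. Along the path the bonds change in one stage. Averaging over the new bonds, the two forming bonds have made 39% of their change in bond order on average at the transition state. The blind forecast that the transition state would be central does not hold: this is an early transition state.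

The energies come last. Barriers are counted from the separated molecules; unless something else is named they are given in electronic energy, in the gas phase, at ωB97M-V/def2-TZVP//B3LYP-D3(BJ)/def2-SVP. From the separate molecules to the bicycle, the step has a -33.3 kcal/mol reaction energy in electronic energy between the separate, relaxed molecules of the two sides at ωB97M-V/def2-TZVP//B3LYP-D3(BJ)/def2-SVP in the gas phase. Reaching the saddle point costs each partner distortion energy, and the electronic distortion energy of partner A at B3LYP-D3(BJ)/def2-SVP in the gas phase, 22.1 kcal/mol, is larger than that of partner B, 11.4 kcal/mol. Set against this cost is an electronic interaction energy of -24.2 kcal/mol between the two distorted partners at the transition state at B3LYP-D3(BJ)/def2-SVP in the gas phase. The 22.1 kcal/mol of electronic energy to distort partner A, the 11.4 kcal/mol of electronic energy to distort partner B and the electronic interaction energy of -24.2 kcal/mol between them add up to the barrier of 9.3 kcal/mol in electronic energy above the separated molecules at B3LYP-D3(BJ)/def2-SVP in the gas phase. The final figure for the climb is a 15.2 kcal/mol barrier in electronic energy above the separated molecules at ωB97M-V/def2-TZVP//B3LYP-D3(BJ)/def2-SVP in the gas phase. The blind forecast of 20.0 kcal/mol for the barrier in electronic energy above the separated molecules at ωB97M-V/def2-TZVP//B3LYP-D3(BJ)/def2-SVP in the gas phase was 4.8 kcal/mol too high.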